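The groups on the reacting atoms can be read straight off the drawing: `COC(=O)[C:1](=[CH2:4])/[CH:8]=[CH:7]/COC/[CH:3]=[CH:2]/Cl>>COC(=O)[C:1]1=[CH:8][C@H:7]2COC[C@@H:3]2[C@@H:2](Cl)[CH2:4]1`. As drawn, from left to right, this step is an intramolecular Diels-Alder reaction. The reactant is one open chain with a diene at one end and a chlorine-bearing carbon-carbon double bond at the other. In the diene, C4 is a methylene end, and its neighbour C1 carries the methyl ester group. C8 carries one hydrogen, and C7 carries one hydrogen and the tether. That tether is a methylene, an ether oxygen and a second methylene, and it runs from C7 to C3. C3 carries one hydrogen, and C2, its partner in the double bond, carries one hydrogen and the chlorine. The product is an ether with two fused rings: a six-membered carbon ring of C1, C8, C7, C3, C2 and C4 shares the C7-C3 bond with a five-membered ring holding the oxygen. Two bonds form, C4-C2 and C7-C3. C1-C8 rises to a double bond, and C4-C1, C8-C7 and C2-C3 each drop to a single bond. In the product, C4 is a ring methylene between C1 and C2, and C7, C3 and C2 are stereocentres. Reaction energies are differences between the reactant and the product, each at its lowest located minimum; one set of geometries, optimised at B3LYP-D3(BJ)/def2-SVP, serves both levels; the comparison is of electronic energies in the gas phase. From B3LYP-D3(BJ)/def2-SVP to B3LYP-D3(BJ)/def2-TZVP this step's reaction energy goes from -37.2 kcal/mol to -31.8 kcal/mol: the reaction energy shifts by +5.4 kcal/mol. Within the class, over 360 counted steps, the median shift is +6.1 kcal/mol and eight of ten fall between +5.0 kcal/mol and +7.9 kcal/mol; this step is among those counted and lies inside that span. Given a further step of the class, its reaction energy at B3LYP-D3(BJ)/def2-SVP plus 6.1 kcal/mol stands for the one at B3LYP-D3(BJ)/def2-TZVP, allowing 1.8 kcal/mol, as far as that span reaches from the median; it is the shift's spread that the margin measures: how near either level comes to the true value is another matter. Worked on this step, -37.2 kcal/mol plus 6.1 kcal/mol makes -31.1 kcal/mol, where B3LYP-D3(BJ)/def2-TZVP gives -31.8 kcal/mol, 0.7 kcal/mol away, inside the margin.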